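Look first at what sits around the reacting atoms in this reaction: `COC(=O)[C@@H]1[C@@H](OC)[C@@H:1]2[N:2]=[N:8][C@H:9]1[CH:4]=[N:7]2>>COC(=O)[C@@H]1[C@@H](OC)[CH:1]=[N:7][CH:4]=[CH:9]1.[N:8]#[N:2]`. C1 carries N2 and N7, and its third ring neighbour is the carbon with the methoxy group. C9 carries N8 and C4, and its third ring neighbour is the carbon with the ester group. N2 and N8 form the azo bridge, joined by a double bond, and C4 and N7 are joined by another double bond. What has to change? C9-N8 and N2-C1 break, so the bridge leaves as dinitrogen; N8-N2 rises to a triple bond, C1-N7 rises to a double bond, C9-C4 rises to a double bond, and N7-C4 drops to a single bond.

The step drawn here, read from left to right, is a retro-Diels-Alder loss of dinitrogen from the bicyclic adduct of an azine and an alkene.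

Now think the way you would with only the drawing in front of you. From these structures one would expect a fragile bridged compound. The forecaster reasoned that the pull toward the nitrogen triple bond would favour the loss of the bridge. The forecaster argued that the new double bonds would form at carbons already held in a suitable geometry. The forecaster concluded with a blind figure for the barrier. The transition state should lie early.

And the two breaking bonds? The forecaster expected N2-C1 to change before C9-N8. The forecaster reasoned that the new double bond from C1 to N7 would relieve the electron deficiency developing at C1. The forecaster thought that C9 would get less support from the neighbouring ester group. The forecaster pictured the whole change as one continuous stage through a single transition state.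

Now to the calculation. The setting, unless another is named: electronic energy, B3LYP-D3(BJ)/def2-SVP, the gas phase, with a barrier measured from the minimum at the reactant end of the path. The bond orders are of Wiberg's kind, in the IAO basis and the charges are IAO charges.

Where does the transition state lie? The transition state comes at 26% of the stretch of the path in which the bonds change. Keep your eye on C9-N8 and N2-C1: once 26% of the stretch of the path in which the bonds change lies behind, the electronic energy at B3LYP-D3(BJ)/def2-SVP in the gas phase has come to 7.5 kcal/mol above the minimum at the reactant end of the path; C9-N8 measures 1.88 Å (bond order 0.55), N2-C1 measures 1.77 Å (0.60).

How high is the climb? The calculation gives a barrier that comes to 10.7 kcal/mol above the minimum at the reactant end of the path, in electronic energy at ωB97M-V/def2-TZVP//B3LYP-D3(BJ)/def2-SVP in the gas phase. Right beside it stands a barrier that comes to 7.5 kcal/mol above the minimum at the reactant end of the path, in electronic energy at B3LYP-D3(BJ)/def2-SVP in the gas phase. The blind forecast of 12.0 kcal/mol for the barrier in electronic energy above the minimum at the reactant end of the path at B3LYP-D3(BJ)/def2-SVP in the gas phase turned out 4.5 kcal/mol too high.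

How far along are the bonds at the transition state? The blind forecast that the transition state would be early holds: judged by how far the bond changes have come at the transition state, 38% on average (under 40% early, over 60% late), the transition state is early; the per cent of the stretch says where it lies on the way, which is another measure.

Do C9-N8 and N2-C1 change one after the other? The blind forecast that N2-C1 would change before C9-N8 along the path has the numbers leaning against it: the lengths and bond orders at the transition state put C9-N8 ahead, though not by enough on every measure for a firm call. On the shape of the path, the forecast that the path would run in one stage holds: along the path the bonds change in one stage.

Now walk on and look at C9-N8 and N2-C1 again: once 99% of the stretch of the path in which the bonds change lies behind, the electronic energy at B3LYP-D3(BJ)/def2-SVP in the gas phase has come to 21.0 kcal/mol below the minimum at the reactant end of the path; C9-N8 measures 2.62 Å (bond order 0.04), N2-C1 measures 2.47 Å (0.05).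

The path goes on beyond the point at 99% of that stretch: the energy there is still 12.5 kcal/mol above the minimum at the product end of the path. The step as a whole has a reaction energy of -33.5 kcal/mol between the minima at the two ends of the path, in electronic energy at B3LYP-D3(BJ)/def2-SVP in the gas phase.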